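Let me read the drawing: `C/[CH:8]=[CH:1]/CC#N.C[C:2](=[O:7])[O:3][OH:6]>>C[C@H:8]1[C@H:1](CC#N)[O:6]1.C[C:2]([OH:7])=[O:3]`. The alkene carbons each carry one group: methyl on C8, the cyanomethyl arm on C1. O6 is the outer oxygen of the peroxide chain and holds H6. O3 links O6 to C2, and C2 also carries the doubly bonded O7.

I list the changes. C8-O6 forms and C1-O6 forms, so O6 ends up bonded to both alkene carbons. O6-O3 breaks, O6-H6 breaks, and H6-O7 forms. C1-C8 and C2-O7 each drop to a single bond, and O3-C2 rises to a double bond.

Now the one change. The alkene stays the same, and the partner is either `C[C:2](=[O:7])[O:3][OH:6]` or `[O:7]=[C:2]([O:3][OH:6])c1ccc(Cl)cc1`. The group on C2 is methyl in one member and 4-chlorophenyl in the other. That group sits next to O3 and O7, and each of those oxygens gains or loses a bond.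

The forecaster reasoned that the electrophilic power of O6 would set the barrier. It argued that a more electron-poor acyl group should make O6 a better electrophile. It expected the 4-chlorophenyl group to pull harder on the acyl carbon than methyl. The forecaster concluded that the 4-chlorophenyl member would have the lower barrier. It also guessed a size for the gap.

Unless something else is named, an energy here is an electronic energy at ωB97M-V/def2-TZVP on geometries from B3LYP-D3(BJ)/def2-SVP in the gas phase and a barrier is counted from the separated molecules. On direction, the blind forecast that the 4-chlorophenyl member would have the lower barrier holds: the barrier in electronic energy above the separated molecules at ωB97M-V/def2-TZVP//B3LYP-D3(BJ)/def2-SVP in the gas phase for the 4-chlorophenyl member, 22.6 kcal/mol, is lower than that for the methyl member, 24.2 kcal/mol. As to size, the blind forecast of 2.5 kcal/mol for the gap by which the 4-chlorophenyl member would lie below the other, both barriers taken in electronic energy above the separated molecules at ωB97M-V/def2-TZVP//B3LYP-D3(BJ)/def2-SVP in the gas phase, came out 0.9 kcal/mol too large, which counts as a hit. I carry one number forward: the barrier in electronic energy above the separated molecules at ωB97M-V/def2-TZVP//B3LYP-D3(BJ)/def2-SVP in the gas phase of the methyl member lies 1.6 kcal/mol above that of the 4-chlorophenyl member.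

How far has each bond come? By bond order is meant the Wiberg bond order in the IAO basis, at B3LYP-D3(BJ)/def2-SVP. The transition state is early in both members. The two members are about the same in the mean share of their change in bond order that the several forming and breaking bonds have made, the share of its change in bond order that C8-O6 has made, the share of its change in bond order that C1-O6 has made, the share of its change in bond order that H6-O7 has made, the share of its change in bond order that O6-H6 has made, the share of its change in bond order that O6-O3 has made and the synchronicity, all at the transition state.

C2 is bonded to O3. I take O6-O3 now. At the transition state of the methyl member, O6-H6 is less advanced than O6-O3, and O6-O3 is further along than H6-O7 at the transition state of the methyl member. The other member reads the same way on this bond: at the transition state of the 4-chlorophenyl member, O6-O3 is further along than O6-H6, and O6-O3 is further along than H6-O7 at the transition state of the 4-chlorophenyl member.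

Next come the two bonds to the alkene carbons. C1-O6 is further along than O6-H6 at the transition state of the methyl member, and at the transition state of the methyl member, C8-O6 is further along than O6-H6. I turn to the chlorinated partner: at the transition state of the 4-chlorophenyl member, O6-H6 is less advanced than C1-O6, and at the transition state of the 4-chlorophenyl member, C8-O6 is further along than O6-H6. Then H6-O7 in each: C1-O6 is further along than H6-O7 at the transition state of the methyl member, and at the transition state of the 4-chlorophenyl member, H6-O7 is less advanced than C1-O6.

Where does the step end? The methyl member comes to a reaction energy for the methyl member of -51.2 kcal/mol in electronic energy between the separate, relaxed molecules of the two sides at ωB97M-V/def2-TZVP//B3LYP-D3(BJ)/def2-SVP in the gas phase. The 4-chlorophenyl member comes to a reaction energy for the 4-chlorophenyl member of -52.2 kcal/mol in electronic energy between the separate, relaxed molecules of the two sides at ωB97M-V/def2-TZVP//B3LYP-D3(BJ)/def2-SVP in the gas phase.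

One other pair of barriers remains. The barrier in electronic energy above the separated molecules at B3LYP-D3(BJ)/def2-SVP in the gas phase for the 4-chlorophenyl member, 11.5 kcal/mol, is lower than that for the methyl member, 12.7 kcal/mol.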